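`COC(=O)[C:1]1=[C:2](C(F)(F)F)[N:9](C)[C:3](=[O:4])[C:8]1=O>>COC(=O)[C:1](/[C:2](C(F)(F)F)=[N:9]/C)=[C:8]=O.[C-:3]#[O+:4]`

`COC(=O)[C:1]1=[C:2](Cl)[N:9](C)[C:3](=[O:4])[C:8]1=[O:6]>>COC(=O)[C:1](/[C:2](Cl)=[N:9]/C)=[C:8]=[O:6].[C-:3]#[O+:4]`

The two reactions drawn here belong to one class: read from left to right, each is a loss of carbon monoxide from a pyrrole-2,3-dione to an imidoylketene.

A single group separates the two reactants: the trifluoromethyl member bears a trifluoromethyl group on C2, and the chloro member bears a chlorine atom at that position. Every other atom and bond of the two drawings is the same. Each reactant is a five-membered ring of four carbon atoms and one nitrogen atom. Around the ring, C1 carries a methyl ester group and is double-bonded to C2; C2 is bonded to N9, which bears a methyl group; N9 is bonded to the carbonyl carbon C3, which carries O4; C3 is bonded to C8, also a carbonyl carbon, and C8 is bonded to C1. In both members, N9-C3 and C3-C8 break, and the drawings show no bond that forms between atoms previously apart. C3-O4 rises to a triple bond, C1-C2 drops to a single bond, and N9-C2 and C8-C1 each rise to a double bond. The varied group sits on C2, an atom in neither breaking bond: C2 is directly bonded to N9, one end of the breaking N9-C3 bond, and both of its ring bonds change order. The ring opens, and C3 leaves with O4. The products are carbon monoxide and an imidoylketene, whose chain runs from the ketene unit of C8 and C1 through C2 to the methyl-bearing N9, with the varied group on C2 and the ester group on C1.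

Both members' barriers are counted from the reactant at its lowest located minimum; the level B3LYP-D3(BJ)/def2-SVP and the gas phase hold for every barrier here; which barrier is the lower is said only for gaps over 1.0 kcal/mol; one set of geometries, from B3LYP-D3(BJ)/def2-SVP, serves both kinds of energy, and the harmonic frequencies come from there too; the zero-point-corrected energy is the electronic energy plus the zero-point energy of the harmonic vibrations.

The trifluoromethyl member's barrier stands at 43.3 kcal/mol and the chloro member's at 41.3 kcal/mol in electronic energy; the gap is 2.0 kcal/mol, and the lower barrier is the chloro member's.

For the trifluoromethyl member the barrier in the zero-point-corrected energy is 40.1 kcal/mol, for the chloro member it is 38.0 kcal/mol: the two lie 2.1 kcal/mol apart, and the chloro member has the lower barrier.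

Going from electronic energy to the zero-point-corrected energy, the barrier of the trifluoromethyl member moves by -3.2 kcal/mol, that of the chloro member by -3.3 kcal/mol; the gap between the two, counted as the chloro member's barrier less the trifluoromethyl member's, changes from -2.0 kcal/mol to -2.1 kcal/mol, by 0.1 kcal/mol.

For the 202 pairs counted in this class, which 139 reactions make up, by size, the median move is 3.4 kcal/mol for a barrier and 0.1 kcal/mol for a gap, and eight gaps of ten move by 0.2 kcal/mol or less; where the gap is called in electronic energy, in 139 pairs, the order holds in the zero-point-corrected energy in 138, turns in none and is too close to call in 1; the count holds this pair too.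

For a further pair of this class, the gap in the zero-point-corrected energy is estimated as the gap in electronic energy, plus or minus 0.2 kcal/mol in eight cases of ten; against a gap's 0.1 kcal/mol, a barrier's own median move is 3.4 kcal/mol: twice as much or more; these numbers are on the change of the kind of energy alone, not on how true the harmonic treatment is.

This pair's gap moves by 0.1 kcal/mol, within the 0.2 kcal/mol that eight of ten keep; the chloro member has the lower barrier in electronic energy and in the zero-point-corrected energy alike: the order holds.

How often such an estimate holds was counted on some computed cases of the class; for further cases it may hold less often.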